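Which bonds have to be made and broken, and between which labelled atoms, in `C[C@:2]1([CH:8]=O)[CH:1]=[CH:6][CH:5]=[C:3]1c1ccoc1>>C[C:2]1=[C:3](c2ccoc2)[CH:5]=[CH:6][C@@H:1]1[CH:8]=O`? As drawn, from left to right, this step is a [1,5]-sigmatropic shift of an acyl group around a cyclopentadiene ring. The bond to make is C8-C1 and the bond to break is C8-C2: one forms, one breaks. One molecule goes in and one comes out, with the same atoms.

What do you have in the reactant? A five-membered carbon ring with one saturated atom, C2, a stereocentre as drawn. C2 carries a methyl group and a formyl group, whose carbon is C8, and its ring neighbours are C1 and C3. The ring holds two double bonds, C1-C6 and C5-C3. C3 carries a furan ring, joined through a carbon that is not bonded to the furan oxygen. C1, C6 and C5 each carry one hydrogen. C8 keeps its oxygen and its hydrogen on both sides of the arrow.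

Which neighbour of C2 takes the formyl group, C1 or C3? As drawn it is C1, the neighbour with a hydrogen. And the double bonds? C1-C6 drops to a single bond, and so does C5-C3. C2-C3 rises to a double bond, and C6-C5 rises to a double bond.

What is new in the product? The saturated ring atom is now C1, a stereocentre as drawn that bears the formyl group and a hydrogen. C2 bears its methyl group on the new double bond to C3, and C3 bears the furan ring. The furan ring and the methyl group take part in none of the bond changes.

Geometries from B3LYP-D3(BJ)/def2-SVP; on them electronic energies in the gas phase, barriers from the reactant at its lowest located minimum. Between B3LYP-D3(BJ)/def2-SVP and ωB97M-V/def2-TZVP this step's barrier moves by +0.1 kcal/mol: from 16.5 kcal/mol to 16.6 kcal/mol. The class's own record, 136 steps computed alike: a median move of +2.2 kcal/mol, eight of ten from 0.0 kcal/mol to +3.3 kcal/mol: this step lies inside that span. What to allow for on a next step of this class computed alike: 2.2 kcal/mol around the barrier at B3LYP-D3(BJ)/def2-SVP with the class's median added, as in eight of ten or more of these steps. For this step too the sum came within the allowance: 18.7 kcal/mol, 2.1 kcal/mol from its barrier at ωB97M-V/def2-TZVP; taken as it is, the barrier at B3LYP-D3(BJ)/def2-SVP misses that at ωB97M-V/def2-TZVP by 0.1 kcal/mol; this step is itself among the 136 steps counted.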